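I begin at the reactant end of the path, where every bond still stands as drawn. The step in front of me is `c1ccc([C:3](=[O:1])[CH2:6][SiH3:2])nc1>>c1ccc([C:3]([O:1][SiH3:2])=[CH2:6])nc1`. I read it atom by atom.

On the left, C3 is a carbonyl carbon. It holds O1 by a double bond, and it carries the ring on one side and C6 on the other. The ring attaches through the carbon next to its nitrogen. C6 is a methylene carbon, and it holds Si2. Si2 bears three hydrogens. On the right, Si2 stands on O1, and C6 is a terminal methylene carbon joined to C3 by a double bond. The ring is drawn alike on both sides, and C6 keeps its two hydrogens.

Now I commit to the bookkeeping. Si2-O1 forms. Si2-C6 breaks. C3-O1 drops to a single bond. C6-C3 rises to a double bond. I trace the chain as well: O1 is joined to C3, C3 is joined to C6, and C6 is joined to Si2. So Si2 travels from one end of a chain of three atoms to the other.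

As drawn, from left to right, this step is a 1,3-shift of a silyl group from carbon to oxygen.

The drawing gives me the two ends and nothing about the height between them. The path has to tell me that, and Si2 is the atom I will watch. I fix my conventions here. What follows is electronic energy at B3LYP-D3(BJ)/def2-SVP in the gas phase, with each barrier counted from the minimum at the reactant end of the path, wherever nothing else is named. By bond order is meant the Wiberg bond order in the IAO basis.

I take Si2 now, with O1 on one side and C6 on the other. 24% into the stretch of the path in which the bonds change, the electronic energy at B3LYP-D3(BJ)/def2-SVP in the gas phase stands at 15.2 kcal/mol above the minimum at the reactant end of the path; Si2-O1 is 2.29 Å long (bond order 0.13), Si2-C6 is 1.96 Å long (0.83).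

I move on to the summit. Where does the transition state lie? The transition state comes at 62% of the stretch of the path in which the bonds change.

Is that an early or a late transition state, going by the bonds? Early or late is judged here by the bond orders: on average the two forming and breaking bonds have come 55% of their way at the transition state (early under 40%, late over 60%), which makes it central; the place on the way, in per cent of the stretch, is a second measure. Along the path the bonds change in one stage.

How high is the summit? The calculation finds a 32.4 kcal/mol barrier above the minimum at the reactant end of the path, in electronic energy at B3LYP-D3(BJ)/def2-SVP in the gas phase. A second calculation on the same structures puts a 28.3 kcal/mol barrier above the minimum at the reactant end of the path, in electronic energy at ωB97M-V/def2-TZVP//B3LYP-D3(BJ)/def2-SVP in the gas phase beside it.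

I go back to Si2 and its two bonds at the summit. 62% into the stretch of the path in which the bonds change, the electronic energy at B3LYP-D3(BJ)/def2-SVP in the gas phase stands at 32.4 kcal/mol above the minimum at the reactant end of the path; Si2-O1 is 1.93 Å long (bond order 0.44), Si2-C6 is 2.25 Å long (0.42). The point at 62% of that stretch is not the path's end: its energy stands 37.9 kcal/mol above the minimum at the product end of the path. For the whole step, the calculation gives a reaction energy that comes to -5.5 kcal/mol between the minima at the two ends of the path, in electronic energy at B3LYP-D3(BJ)/def2-SVP in the gas phase.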